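`[H]/N=[C:6](/N)[CH:5](C)/[N:7]=[CH:1]/C`

Which bonds between C1, H1, C5, C6 and N7 have to be made and broken in `[H]/N=[C:6](/N)[CH:5](C)/[N:7]=[CH:1]/C>>C[C-:1]=[N+:7]=[CH:5]C.[H]/N=[CH:6]/N`? The steps of one class all share one pattern of changing bonds between the same elements; in this step a carbon-hydrogen bond forms, a carbon-carbon bond breaks, a carbon-hydrogen bond breaks and a carbon-nitrogen single bond becomes a double bond; the members are steps that start from one molecule, taken from two public data sets and computed anew. For the class it counts which bonds change and which of them share an atom, nothing else in the molecule; no member has more than 9 non-hydrogen atoms.

What is the reactant? It is one open-chain molecule. C6 is an amidine carbon: it carries a doubly bonded imino nitrogen and an amino group, and its third neighbour is C5. C5 carries a methyl group and a hydrogen, and its remaining neighbour is N7. N7 is doubly bonded to C1, and C1 carries a methyl group and H1.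

Which labelled bonds change? C1-H1 breaks and C6-H1 forms. C5-C6 breaks, and this cut divides the molecule into two fragments. C5-N7 rises to a double bond.

What is new in the products? One product is `[H]/N=[CH:6]/N`, in which C6 bears the former H1 beside its two nitrogens. The other is `C[C-:1]=[N+:7]=[CH:5]C`, in which N7 has double bonds to both C1 and C5. N7 bears a formal positive charge and C1 a formal negative charge.

The two barriers told here count from the minimum at the reactant end of the path; in this class one molecule passes through the saddle point; all at B3LYP-D3(BJ)/def2-SVP in the gas phase, the geometries and harmonic frequencies too. At absolute zero the vibrations still hold energy, the zero-point energy; its change up to the saddle point corrects the electronic barrier. With zero-point energy the barrier of this step reads 64.5 kcal/mol, in electronic energy 69.1 kcal/mol: they differ by the correction, -4.6 kcal/mol. 38 steps of the class are counted: their median correction is -5.7 kcal/mol, and four of five run from -6.3 kcal/mol to -3.9 kcal/mol; this step's correction lies inside that range. The rule to carry over: electronic barrier less 5.7 kcal/mol gives the barrier with zero-point energy, within 1.8 kcal/mol for at least four in five counted steps. Here: 69.1 kcal/mol less 5.7 kcal/mol leaves 63.4 kcal/mol, against 64.5 kcal/mol computed: 1.1 kcal/mol apart, inside the margin.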